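`O=[C:7]1[CH2:5][CH:3]=[CH:8][C@H:9](C2CCCC2)[O:4]1>>O=[C:7]=[O:4].C1CCC(/[CH:9]=[CH:8]\[CH:3]=[CH2:5])C1`

`COC(=O)c1ccc([C@H:9]2[CH:8]=[CH:3][CH2:5][C:7](=O)[O:4]2)cc1>>COC(=O)c1ccc(/[CH:9]=[CH:8]\[CH:3]=[CH2:5])cc1.O=[C:7]=[O:4]`

The two reactions drawn here belong to one class: read from left to right, each is a retro-hetero-Diels-Alder loss of carbon dioxide from a 3,6-dihydro-2-pyranone to a diene.

The cyclopentyl member and the 4-(methoxycarbonyl)phenyl member differ in one group, the substituent on C9; the rest of the two reactants is the same. Each reactant is a six-membered cyclic ester with one carbon-carbon double bond in the ring. Round the ring from the carbonyl carbon C7 stand the methylene carbon C5, the alkene carbons C3 and C8, the stereocentre C9 and the ring oxygen O4, which is bonded to C7. In the cyclopentyl member, C9 bears a saturated five-membered carbocycle through one of its ring carbons. In the 4-(methoxycarbonyl)phenyl member, C9 bears a benzene ring, and a methyl ester stands on that ring para to C9. The changed group therefore sits directly on a reacting atom, and the ester function of the 4-(methoxycarbonyl)phenyl member lies further off, on the far side of the benzene ring. Two bonds break in each reaction, C5-C7 and C9-O4, and no bond is drawn as forming. In the same step, C5-C3 rises to a double bond, C8-C9 rises to a double bond, O4-C7 rises to a double bond, and C3-C8 drops to a single bond. The ring thereby comes apart into two products. One is carbon dioxide, built from C7, O4 and the carbonyl oxygen. The other is a diene with the chain C9, C8, C3, C5, ending in a methylene group at C5 and carrying the changed group on C9.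

Both levels use one set of geometries, optimised at B3LYP-D3(BJ)/def2-SVP; either member's barrier starts from the reactant at its lowest located minimum; every barrier below is an electronic energy in the gas phase; a gap is called only where it is larger than 1.0 kcal/mol. At B3LYP-D3(BJ)/def2-SVP the barrier is 43.4 kcal/mol for the cyclopentyl member and 37.5 kcal/mol for the 4-(methoxycarbonyl)phenyl member; between the two lies a gap of 5.9 kcal/mol, the 4-(methoxycarbonyl)phenyl member being the lower. The barriers at ωB97M-V/def2-TZVP are 49.7 kcal/mol for the cyclopentyl member and 45.5 kcal/mol for the 4-(methoxycarbonyl)phenyl member: the two lie 4.2 kcal/mol apart, and the 4-(methoxycarbonyl)phenyl member has the lower barrier. Set against B3LYP-D3(BJ)/def2-SVP, ωB97M-V/def2-TZVP moves the cyclopentyl member's barrier by +6.3 kcal/mol and the 4-(methoxycarbonyl)phenyl member's by +8.0 kcal/mol; with its sign, as the 4-(methoxycarbonyl)phenyl member's barrier less the cyclopentyl member's, the gap reads -5.9 kcal/mol and then -4.2 kcal/mol: a move of 1.7 kcal/mol. Over 387 counted pairs, made of 306 reactions of this class, the sizes of the moves have these medians: 5.7 kcal/mol for a barrier, 0.6 kcal/mol for a gap; for eight of ten gaps the move is 1.3 kcal/mol or less; among the 267 pairs with a called gap at B3LYP-D3(BJ)/def2-SVP the order is the same at ωB97M-V/def2-TZVP for 226, the other way round for none and too close to call for 41; this pair is one of those counted. Turning to a further pair of the class, the gap at B3LYP-D3(BJ)/def2-SVP stands for the gap at ωB97M-V/def2-TZVP, give or take 1.3 kcal/mol in eight cases of ten; a barrier by itself moves by 5.7 kcal/mol in the median, at least twice as far as a gap (0.6 kcal/mol); how true either level is lies outside these numbers. This pair's own move of the gap, 1.7 kcal/mol, lies beyond the 1.3 kcal/mol that covers eight cases of ten; the pair's order holds: the 4-(methoxycarbonyl)phenyl member has the lower barrier at B3LYP-D3(BJ)/def2-SVP and at ωB97M-V/def2-TZVP.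

How often such an estimate holds was counted on some computed cases of the class; for further cases it may hold less often.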